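`N#Cc1ccc(/[CH:9]=[CH:5]\[O:4][CH2:1][C:3]#[CH:7])cc1`

C9-C7 has to form and O4-C1 has to break in `N#Cc1ccc(/[CH:9]=[CH:5]\[O:4][CH2:1][C:3]#[CH:7])cc1>>N#Cc1ccc([C@H:9]([CH:7]=[C:3]=[CH2:1])[CH:5]=[O:4])cc1`.

The step drawn here, read from left to right, is a propargyl Claisen-type [3,3]-sigmatropic rearrangement to an allene.

What is the molecule on the left? It is an ether: O4 links C5 to the methylene carbon C1. C5 is double-bonded to C9, with the double bond drawn Z, and C9 carries a benzene ring with a cyano group in the para position. C1 is attached to C3, and C3 is triply bonded to C7, the alkyne end that bears one hydrogen.

What is the molecule on the right? It is an aldehyde, with C5 as its carbonyl carbon, and an allene, with C7 and C3 leading to C1 as the methylene end.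

What sits at the new bond? C9 now bears four different groups: a hydrogen, the cyanophenyl ring, C5 and C7. It is a stereocentre, drawn with one configuration. C7 keeps the allene chain attached to C9 and bears one hydrogen.

What becomes of the other bonds among the reacting atoms? C5-O4 rises to a double bond and C9-C5 drops to a single bond. C1-C3 rises to a double bond, and C3-C7 goes from a triple to a double bond. At the transition state the reacting atoms form a ring of six atoms.

Both levels are run on one set of geometries, from B3LYP-D3(BJ)/def2-SVP; electronic energies in the gas phase are used throughout; reaction energies are differences between the reactant and the product, each at its lowest located minimum.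

The reaction energy of this step is -14.8 kcal/mol at M06-2X/def2-TZVP, -18.3 kcal/mol at ωB97M-V/def2-TZVP; that is a shift of -3.5 kcal/mol.

Over 197 counted steps of this class, the same change of level shifts the reaction energy by -3.1 kcal/mol in the median, by -3.8 kcal/mol to -2.7 kcal/mol in eight of ten; this step is among those counted and lies inside that span.

Given a further step of the class, take 3.1 kcal/mol off the value at M06-2X/def2-TZVP, and the result estimates its reaction energy at ωB97M-V/def2-TZVP, give or take 0.7 kcal/mol (how far the span above reaches from its median); that margin is on the change of level alone.

Applied to this step, the rule turns -14.8 kcal/mol into -17.9 kcal/mol (less 3.1 kcal/mol), against -18.3 kcal/mol at ωB97M-V/def2-TZVP, a gap of 0.4 kcal/mol, inside the margin.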